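In `C=C(C)[C:7](O)=[O:5].[H][H]>>C=C(C)[CH:7](O)[OH:5]`, the bonds to be made and broken are these: C7-Ha forms, O5-Hb forms, Hb-Ha breaks, and C7-O5 drops to a single bond. A carbon-hydrogen bond forms, a hydrogen-oxygen bond forms, a hydrogen-hydrogen bond breaks and a carbon-oxygen double bond becomes a single bond: this step and the other members of its class, steps that start from two molecules, taken from a public data set and computed anew, share this pattern of bonds. Of a structure only the changing bonds, and which of them have an atom in common, decide on membership; 9 non-hydrogen atoms is the largest member's size. One reactant, `C=C(C)[C:7](=[O:5])O`, is methacrylic acid. Its carboxyl carbon C7 bears the doubly bonded oxygen O5, a hydroxyl group and an alkene carbon, and that alkene carbon in turn carries a methyl group and a terminal methylene group. O5 has no neighbour other than C7. The other reactant, `[H][H]`, is dihydrogen, a molecule of the two atoms Hb and Ha and nothing else. Of these two atoms, Ha goes to the carboxyl carbon C7 and Hb goes to the carbonyl oxygen O5, so that the two hydrogens of one molecule end on neighbouring atoms of the other. At the saddle point the reacting atoms C7, O5, Hb and Ha form a ring of four atoms. In the product, `C=C(C)[CH:7](O)[OH:5]`, C7 is a saturated carbon that bears Ha, the alkene carbon and two hydroxyl groups, one of them the original hydroxyl group and the other the new one made of O5 and Hb. Barriers from the separated molecules, in electronic energy, in the gas phase, on geometries optimised at B3LYP-D3(BJ)/def2-SVP. +1.6 kcal/mol: by so much this step's barrier moves from B3LYP-D3(BJ)/def2-SVP, 74.9 kcal/mol, to ωB97M-V/def2-TZVP, 76.5 kcal/mol. In its class, 44 steps computed alike, the same change comes to +2.1 kcal/mol in the median and to between +0.9 kcal/mol and +3.1 kcal/mol in eight of ten: this step lies inside that span. A next step of this class computed alike: its barrier at B3LYP-D3(BJ)/def2-SVP plus the class's median, give or take 1.2 kcal/mol, is what to expect at ωB97M-V/def2-TZVP: it held in eight of ten or more of these steps. If nothing is added, this step's barrier at B3LYP-D3(BJ)/def2-SVP is 1.6 kcal/mol off the one at ωB97M-V/def2-TZVP; with the median added the sum reads 77.0 kcal/mol and misses by 0.5 kcal/mol: within the allowance. This step is one of the 44 steps counted.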